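The bonds to be made in `COc1ccc([C:9]#[N+:2][CH2-:6])cc1.FC(F)(F)[CH:7]=[CH2:8]>>COc1ccc([C:9]2=[N:2][CH2:6][C@H:7](C(F)(F)F)[CH2:8]2)cc1` are C9-C8 and C6-C7. The step drawn here, read from left to right, is a 1,3-dipolar cycloaddition of a nitrile ylide to an alkene. Nothing has to be broken outright: C8-C7 drops to a single bond, and the carbon-nitrogen triple bond of the ylide as drawn becomes a double bond. The ylide is a chain of three atoms, C9, N2 and C6. C9 carries an aromatic ring with a methoxy group in the para position. N2, in the middle of the chain, bears the formal positive charge. C6 is a methylene end with the formal negative charge. The two termini of the chain, C9 and C6, are the atoms that take up the new bonds. The alkene has two unlike ends: C8 is a methylene end with two hydrogens, and C7 bears one hydrogen and the trifluoromethyl group. The pairing as drawn joins C9 to the methylene end C8 and C6 to the substituted carbon C7. New in the product is a five-membered ring of C9, N2, C6, C7 and C8, neutral as drawn, with the formal charges gone. In it C9 bears the aromatic ring and a double bond to N2, while C6 and C8 are ring methylene groups. C7 keeps its hydrogen and its trifluoromethyl group and is drawn as a stereocentre of one configuration. The methoxy-bearing aromatic ring is the same on both sides of the arrow. Counted from the complex of the two partners: electronic energies, gas phase, geometries from B3LYP-D3(BJ)/def2-SVP throughout. The two molecules first bind to a complex that lies 3.4 kcal/mol below them at M06-2X/def2-TZVP; from the separated molecules the saddle point stands at 0.3 kcal/mol: the barriers here count from the complex, where the climb starts. The barrier of this step: 3.7 kcal/mol at M06-2X/def2-TZVP; 4.2 kcal/mol at ωB97M-V/def2-TZVP; the move, +0.5 kcal/mol. For that change the class's median is 0.0 kcal/mol over 193 steps computed alike; eight of ten lie between -0.3 kcal/mol and +0.5 kcal/mol; this step lies at the upper edge of that span. A small median move, 0.0 kcal/mol: what counts on a next step of this class computed alike is the allowance, 0.5 kcal/mol around the barrier at M06-2X/def2-TZVP with the median added: it held in eight of ten or more of these steps. On this step itself 3.7 kcal/mol with the median added gives 3.7 kcal/mol, 0.5 kcal/mol from the 4.2 kcal/mol at ωB97M-V/def2-TZVP: within that allowance; with nothing added the two barriers lie 0.5 kcal/mol apart; this step is one of the 193 steps counted.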